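Bonds to make and break, by label, for `CN(C)[C:1]([O:2][C@@H:8](C(F)F)[CH:3]=[CH2:5])=[CH2:7]>>CN(C)[C:1](=[O:2])[CH2:7][CH2:5]/[CH:3]=[CH:8]\C(F)F`: C7-C5 forms and O2-C8 breaks. Those are the two bonds that appear or vanish outright; the other four changes are changes of bond order.

Walk the reactant from one end. C7 is a methylene end, double-bonded to C1. C1 carries the dimethylamino group and is single-bonded to O2. O2 is single-bonded to C8, which bears a hydrogen and the difluoromethyl group and is a stereocentre as drawn. C8 is bonded to C3, and C3 is double-bonded to C5, the other methylene end. So the reacting part is an open chain of six atoms with a double bond at each end, and its two terminal carbons, C7 and C5, are the pair that must join. O2-C8 is the middle bond of that chain.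

Now the product side. C1-O2 rises to a double bond, and C1 ends up as the carbonyl carbon of a dimethylamide group. C7-C1 drops to a single bond. At the other end of the chain, C8-C3 rises to a double bond and C3-C5 drops to a single bond. The reactant has two double bonds and the product has two, in new positions. No atom enters or leaves, so the step is an isomerisation. The carbons now run C1, C7, C5, C3, C8 in a row, with the difluoromethyl group still on C8. C8 is an alkene carbon in the product, drawn cis: C5 and the difluoromethyl group stand on one side of the double bond.

All of this belongs to one step with one saddle point. There the reacting atoms form a ring of six atoms, in a boat. The question left is how high the barrier to that saddle point is.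

Energies are electronic, at B3LYP-D3(BJ)/def2-SVP; the barrier is counted from the minimum at the reactant end of the path; each number in a solvent rests on single points at the gas-phase geometries and is set against the gas phase; 0.5 kcal/mol or less counts as about the same. For this rearrangement the calculation gives a barrier of 23.2 kcal/mol in the gas phase. With the conductor-like model, acetonitrile lowers the barrier by 2.1 kcal/mol; toluene lowers it by 1.1 kcal/mol. With SMD, acetonitrile lowers the barrier by 2.4 kcal/mol; toluene lowers it by 1.5 kcal/mol. The conductor-like model and SMD lie within 0.5 kcal/mol of each other in the barrier, for each solvent. Charges are IAO charges. The labelled atoms, as drawn, are the methylene carbons C7 and C5, the amino-bearing carbon C1, the oxygen O2, the difluoromethyl-bearing carbon C8 and the alkene carbon C3: C7-C5 forms, O2-C8 breaks, C1-O2 and C8-C3 rise to double bonds, and C7-C1 and C3-C5 drop to single bonds. The labelled atoms bear about as much charge, whatever its sign, at the transition state as at the reactant end of the path. Of every 100 steps computed alike whose labelled atoms bear about as much charge, signs aside, at the transition state, acetonitrile in the conductor-like model lowers the barrier in 48, leaves it about the same in 35 and raises it in 17: this step is one of the 48 with the lower barrier; in SMD acetonitrile lowers this step's barrier.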